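`CC(C)/[CH:9]=[S+:7]/[O-:6].C[Si](C)(C)[C:1]#[CH:5]`

The bonds to be made are C9-C5 and O6-C1, and the bonds that lose order are C9-S7 and C5-C1, in the reaction `CC(C)/[CH:9]=[S+:7]/[O-:6].C[Si](C)(C)[C:1]#[CH:5]>>CC(C)[C@@H:9]1[S:7][O:6][C:1]([Si](C)(C)C)=[CH:5]1`.

The step drawn here, read from left to right, is a 1,3-dipolar cycloaddition of a sulfine (a thiocarbonyl oxide) to an alkyne.

Which molecule supplies the three-atom unit? It is `CC(C)/[CH:9]=[S+:7]/[O-:6]`, the sulfine, with the chain C9, S7, O6. C9 carries one hydrogen and an isopropyl group, and it is joined to S7 by a double bond. S7 bears the formal positive charge and O6 the formal negative charge. S7 has no substituent besides C9 and O6.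

What does the alkyne bring? It is `[CH:5]#[C:1][Si](C)(C)C`, ethyne with a trimethylsilyl group on one end. The triple bond runs between C1 and C5. C1 carries the trimethylsilyl group, and C5 carries a hydrogen.

Which end of the alkyne meets which end of the sulfine? As drawn, the carbon C9 of the sulfine is joined to C5, the hydrogen-bearing end of the alkyne. O6 is joined to C1, the silyl-bearing end. C9-S7 drops to a single bond, and C5-C1 goes from a triple bond to a double bond. S7-O6 is drawn as a single bond on both sides of the arrow.

What is new in the product `CC(C)[C@H:9]1[CH:5]=[C:1]([Si](C)(C)C)[O:6][S:7]1`? It holds a five-membered ring of C9, S7, O6, C1 and C5, with the double bond between C1 and C5 and the formal charges gone. C9 is a stereocentre bearing hydrogen, the isopropyl group, S7 and C5, and C1 bears O6 and the trimethylsilyl group.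

Electronic energies in the gas phase, barriers from the separated molecules; both levels on geometries from B3LYP-D3(BJ)/def2-SVP.

6.3 kcal/mol at B3LYP-D3(BJ)/def2-SVP, 18.6 kcal/mol at ωB97M-V/def2-TZVP: this step's barrier moves by +12.3 kcal/mol between the two. For that change the class's median is +10.6 kcal/mol over 511 steps computed alike; eight of ten lie between +9.5 kcal/mol and +11.7 kcal/mol; this step lies over the upper end of that span. In eight of ten or more of these steps the class's median, added to the barrier at B3LYP-D3(BJ)/def2-SVP, gave the barrier at ωB97M-V/def2-TZVP to within 1.1 kcal/mol: on a next step of the class computed alike allow for that much. On this step itself 6.3 kcal/mol with the median added gives 16.9 kcal/mol, 1.7 kcal/mol from the 18.6 kcal/mol at ωB97M-V/def2-TZVP: outside that allowance.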